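The ring of `C[n:7]1[n:1][n:2][c:3](-c2ccccc2[N+](=O)[O-])[n:9]1` has five atoms, four nitrogens and one carbon. A methyl group sits on N7, and C3 carries a phenyl ring with a nitro group on the ring carbon next to the point of attachment. N9 lies between N7 and C3, while N1 and N2 are joined to each other on the opposite side of the ring.

Drawn as a whole, the reaction is `C[n:7]1[n:1][n:2][c:3](-c2ccccc2[N+](=O)[O-])[n:9]1>>C[N-:7][N+:9]#[C:3]c1ccccc1[N+](=O)[O-].[N:1]#[N:2]`. The step drawn here, read from left to right, is a loss of dinitrogen from a 2,5-disubstituted tetrazole to a nitrile imine.

Which bonds have to go? The bonds C3-N2 and N7-N1 break, and N1 and N2 leave as dinitrogen. In the open product, N9 is triply bound to C3, and N7 carries the methyl group and a negative formal charge.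

What should this cost? From the structures alone, the forecaster reasoned that all the ring bonds were fairly strong. It reasoned that two of them had to loosen before the new triple bond of dinitrogen could repay the cost. The forecaster thought that nothing in the ring would push the fragmentation. The methyl group and the nitrophenyl group should help only a little.

And where should the step end? The forecaster judged that the lost ring bonds would be set against two new triple bonds. It thought of the nitrile imine as a high-energy dipole. The products should therefore lie above the tetrazole. The stability of dinitrogen and the aryl conjugation should limit that climb.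

How high is the barrier? Energies are given in electronic energy at ωB97M-V/def2-TZVP//B3LYP-D3(BJ)/def2-SVP in the gas phase, unless something else is named, and a barrier is counted from the reactant at its lowest located minimum. The calculation finds a 52.0 kcal/mol barrier in electronic energy above the reactant at its lowest located minimum at ωB97M-V/def2-TZVP//B3LYP-D3(BJ)/def2-SVP in the gas phase. The blind forecast of 39.0 kcal/mol for the barrier in electronic energy above the reactant at its lowest located minimum at ωB97M-V/def2-TZVP//B3LYP-D3(BJ)/def2-SVP in the gas phase was 13.0 kcal/mol too low.

From where is it counted? The path has a starting point of its own, which gives a 52.0 kcal/mol barrier in electronic energy above the minimum at the reactant end of the path at ωB97M-V/def2-TZVP//B3LYP-D3(BJ)/def2-SVP in the gas phase.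

What does the level of theory do to it? Keeping the structures of the saddle point and of the minima on both sides as B3LYP-D3(BJ)/def2-SVP gave them, the barrier in electronic energy above the reactant at its lowest located minimum in the gas phase is 42.7 kcal/mol at B3LYP-D3(BJ)/def2-SVP, 39.8 kcal/mol at B3LYP-D3(BJ)/def2-TZVP, 49.4 kcal/mol at PBE0-D3(BJ)/def2-TZVP and 52.0 kcal/mol at ωB97M-V/def2-TZVP. Set against the level of the geometry, in electronic energy in the gas phase, the change from B3LYP-D3(BJ)/def2-SVP to B3LYP-D3(BJ)/def2-TZVP//B3LYP-D3(BJ)/def2-SVP lowers the barrier, counted from the reactant at its lowest located minimum, by 2.9 kcal/mol. A second shift belongs beside it: in electronic energy in the gas phase, the change from B3LYP-D3(BJ)/def2-SVP to PBE0-D3(BJ)/def2-TZVP//B3LYP-D3(BJ)/def2-SVP raises the barrier, counted from the reactant at its lowest located minimum, by 6.7 kcal/mol.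

Where does the step lead? The step carries a 23.2 kcal/mol reaction energy in electronic energy between the minima at the two ends of the path at ωB97M-V/def2-TZVP//B3LYP-D3(BJ)/def2-SVP in the gas phase. Beside it stands a 17.6 kcal/mol reaction energy in electronic energy between the minima at the two ends of the path at B3LYP-D3(BJ)/def2-SVP in the gas phase. The calculation also holds a 25.1 kcal/mol reaction energy in electronic energy between the separate, relaxed molecules of the two sides at ωB97M-V/def2-TZVP//B3LYP-D3(BJ)/def2-SVP in the gas phase. The blind forecast of 14.0 kcal/mol for the reaction energy in electronic energy between the separate, relaxed molecules of the two sides at ωB97M-V/def2-TZVP//B3LYP-D3(BJ)/def2-SVP in the gas phase was 11.1 kcal/mol too low.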